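In `c1csc([C:4]#[N+:1][O-:5])c1`, C4 carries a thiophene ring and is triply bonded to N1, and N1 in turn carries O5. In `C[C:8]([N+](=O)[O-])=[CH2:7]`, C8 carries a methyl group and a nitro group, while C7 is an unsubstituted methylene end, joined to C8 by a double bond. The two partners meet as drawn: `c1csc([C:4]#[N+:1][O-:5])c1.C[C:8]([N+](=O)[O-])=[CH2:7]>>C[C@@:8]1([N+](=O)[O-])[O:5][N:1]=[C:4](c2cccs2)[CH2:7]1`. The step drawn here, read from left to right, is a 1,3-dipolar cycloaddition of a nitrile oxide to an alkene.

Reading across the arrow, C4 is joined to C7 and O5 is joined to C8, so two bonds form. C7-C8 drops to a single bond. C4-N1 is drawn triple on the left and double on the right, and O5-N1 is drawn single on both sides. The product `C[C@:8]1([N+](=O)[O-])[CH2:7][C:4](c2cccs2)=[N:1][O:5]1` has a five-membered ring. Its atoms run O5, N1, C4, C7, C8, with C8 bonded back to O5. C4 retains the thiophene ring, and C7 retains two hydrogens and now stands between C4 and C8. The thiophene ring and the nitro group stand on the carbon atoms C4 and C8, and neither of them is part of the new ring. C8 carries four different groups: methyl, nitro, O5 and C7. Two matters stay open: where the transition state lies and how the two new bonds divide the path.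

The path is followed here from the reactant end. The level is B3LYP-D3(BJ)/def2-SVP in the gas phase, the energies are given in electronic energy and a barrier is counted from the complex of the two partners, unless something else is named. Charges are IAO charges and bond orders are Wiberg bond orders in the IAO basis. Attention goes to the atoms of the two new bonds, C4 with C7 and O5 with C8. 3% into the stretch of the path in which the bonds change, the electronic energy at B3LYP-D3(BJ)/def2-SVP in the gas phase stands at 9.4 kcal/mol above the complex of the two partners; C4-C7 is 2.51 Å long (bond order 0.07), O5-C8 is 2.63 Å long (0.04).

Where does the transition state lie? The transition state is reached at 31% of the stretch of the path in which the bonds change. The saddle point stands at a barrier of 14.7 kcal/mol above the complex of the two partners, in electronic energy at B3LYP-D3(BJ)/def2-SVP in the gas phase, and beside it stands a barrier of 17.3 kcal/mol above the complex of the two partners, in electronic energy at ωB97M-V/def2-TZVP//B3LYP-D3(BJ)/def2-SVP in the gas phase. How far have the two forming bonds come there? The two forming bonds have made 25% of their change in bond order at the transition state, on average: by that measure (under 40% early, over 60% late) it is early; where it lies on the way, in per cent of the stretch, is another measure.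

Do C4-C7 and O5-C8 change together or one after the other? Along the path C4-C7 changes before O5-C8. Bond by bond, C4-C7 reaches half of its change at 41% of the stretch of the path in which the bonds change, and O5-C8 reaches half of its change at 61% of that stretch. The path has a single stage.

Past the saddle point, C4-C7 and O5-C8 are the bonds to read again. 49% into the stretch of the path in which the bonds change, the electronic energy at B3LYP-D3(BJ)/def2-SVP in the gas phase stands at 9.7 kcal/mol above the complex of the two partners; C4-C7 is 1.91 Å long (bond order 0.62), O5-C8 is 2.21 Å long (0.35). From the point at 49% of that stretch the energy has 46.2 kcal/mol yet to fall to the minimum at the product end of the path. The step has a reaction energy that comes to -36.5 kcal/mol between the minima at the two ends of the path, in electronic energy at B3LYP-D3(BJ)/def2-SVP in the gas phase. B3LYP-D3(BJ)/def2-SVP puts this step's reaction energy too high: on the same geometries ωB97M-V/def2-TZVP gives -46.3 kcal/mol.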